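Read off the drawing: `CC(C)[CH:8]=[C:3]=O.C[C:6]1=[CH:4]C1>>CC(C)[C@@H:8]1[C:3](=O)[C@@H:4]2C[C@:6]12C` has an isopropyl group and a hydrogen on C8, and an oxygen on C3, the central carbon of the ketene, whose other neighbour is C8. On the other molecule, a methyl group sits on C6 and a hydrogen on C4. As drawn, from left to right, this step is a [2+2] cycloaddition of a ketene with an alkene to a cyclobutanone. The ketene carries one substituent, the isopropyl group. C8 is double-bonded to C3, and C3 is double-bonded to its oxygen. The partner is a cyclopropene: a three-membered carbon ring made of C4, C6 and one methylene carbon, with the double bond between C4 and C6. That methylene carbon is attached to both C4 and C6, and none of its bonds is among those that change. The ketene brings its C8-C3 double bond to the step, and the carbon-oxygen double bond on C3 stands on both sides of the arrow. Two bonds form, both between the two molecules: C8-C6 joins the carbon with the isopropyl group to the ring carbon with the methyl group, and C3-C4 joins the ketene's central carbon to the ring carbon with the hydrogen. C8-C3 drops to a single bond, and C4-C6 drops to a single bond. New in the product is a four-membered ring of C8, C3, C4 and C6, fused along C4-C6 to the three-membered ring. C3 is now a ring ketone carbon, C8 keeps its isopropyl group and hydrogen, C4 keeps its hydrogen, and C6 keeps its methyl group. Every hydrogen stays on its carbon, and the drawing gives C8, C4 and C6 a defined configuration. Both barriers are electronic energies in the gas phase, counted from the separated molecules, on geometries from B3LYP-D3(BJ)/def2-SVP. At M06-2X/def2-TZVP this step's barrier is 17.2 kcal/mol, at ωB97M-V/def2-TZVP 16.2 kcal/mol: a move by -1.0 kcal/mol. Eight of ten of the 87 steps of its class computed alike show a move between -0.5 kcal/mol and +0.5 kcal/mol, with a median of +0.1 kcal/mol: this step lies under the lower end of that span. The class's median move, +0.1 kcal/mol, is small: what counts on a next step of this class computed alike is the allowance: the barrier at M06-2X/def2-TZVP with the median added came within 0.6 kcal/mol of the barrier at ωB97M-V/def2-TZVP in eight of ten or more of these steps. For this step the sum is 17.3 kcal/mol and the barrier at ωB97M-V/def2-TZVP 16.2 kcal/mol: 1.1 kcal/mol apart, outside the allowance; with nothing added the two barriers lie 1.0 kcal/mol apart; this step is itself among the 87 steps counted.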